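What does the transition state of the step `c1(C=O)c[c:4](c2c(O[C@@]([C@@H]3CCC(=CC3)C)(C)C2)c1)[O-:6].c1([CH2:2][Br:5])ccc(cc1)F>>O=Cc1cc2O[C@@]([C@@H]3CCC(=CC3)C)(C)Cc2[c:4]([O:6][CH2:2]c2ccc(F)cc2)c1.[Br-:5]` look like, and how high is its barrier?

O6-C2 has to form and C2-Br5 has to break. As drawn, the step is a substitution of halide by an aryloxide. O6 bears the negative charge of the substrate and is bonded to C4, a carbon of a benzene ring. That ring also carries a formyl group and is fused to a five-membered ring holding one oxygen atom. C2 is a methylene carbon bonded to Br5 and to a second benzene ring, which bears fluorine para to it. In the product O6 joins C4 to C2, and Br5 is a bromide ion.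

For scale, the calculation shows C2-Br5 at 1.98 Å at the reactant end of the path and O6-C2 at 1.44 Å in the path's last minimum. How long are these two bonds at the saddle point? The computed structure has lengths of 2.08 Å for O6-C2 and 2.42 Å for C2-Br5 at the saddle point. What angle do O6, C2 and Br5 make there? That structure has O6-C2-Br5 at 166° in the transition state.

Next come bond orders: Wiberg bond orders and charges were computed with GFN2-xTB. How much bonding does each of the two bonds carry at the transition state, and what of C4-O6, the bond from the ring to O6? The saddle point has O6-C2 with a bond order of 0.28 in the transition structure, C2-Br5 with a bond order of 0.50 and C4-O6 with a bond order of 1.31. Which partner gives electrons to the other? Here the substrate has given up charge at the saddle point, and the fluorobenzyl bromide has taken up charge at the transition state.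

How high is the barrier? Coordinates and energies were taken from OrbMol v2 (a neural network potential). The energy needs its terms: barriers count from the complex of both partners, in gas-phase free energy (298 K, 1 atm, Grimme's treatment of low modes), save where noted. In the calculation the step has a 13.1 kcal/mol barrier. The barrier comes from one starting conformer. The potential imitates ωB97M-V/def2-TZVPD.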